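`N#Cc1ccc([N:8]=[N+:5]=[N-:1])cc1.O=C(C(F)(F)F)[CH:4]=[CH2:2]`

C4 of the alkene `[CH2:2]=[CH:4]C(=O)C(F)(F)F` carries a trifluoroacetyl group, joined through its carbonyl carbon, which in turn bears a trifluoromethyl group, while C2 at the other end of the double bond is a plain methylene end. N8 of the azide `N#Cc1ccc([N:8]=[N+:5]=[N-:1])cc1` carries an aryl ring with a cyano group para to it, and N1 is the terminal nitrogen. The reaction as drawn is `N#Cc1ccc([N:8]=[N+:5]=[N-:1])cc1.O=C(C(F)(F)F)[CH:4]=[CH2:2]>>N#Cc1ccc([N:8]2[N:5]=[N:1][CH2:2][C@@H:4]2C(=O)C(F)(F)F)cc1`. Two bonds form, N8-C4 and N1-C2, and a ring of five atoms closes. C4-C2 drops to a single bond, and N8-N5 drops to a single bond too. The second member has a methyl group on C4 in place of the trifluoroacetyl group, with the alkene `C=CC` as partner of the same azide. The group that varies stands on an atom that gains a bond.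

The forecaster reasoned that the cyano group would leave the azide poor in electrons. The forecaster mistakenly inferred that the methyl member should then be a poorly matched partner for it, though making the azide poorer in electrons improves its match with this more electron-rich alkene. The forecaster thought that the trifluoroacetyl group would pull the empty orbital of the alkene down sharply. The filled orbital of the azide should then donate strongly into that empty orbital. The forecaster concluded that the trifluoroacetyl member would have the lower barrier by a clear margin.

Unless the sentence names something else, read every energy as electronic energy at ωB97M-V/def2-TZVP on geometries from B3LYP-D3(BJ)/def2-SVP in the gas phase and every barrier as measured from the separated molecules. On the direction of the effect, the blind forecast that the trifluoroacetyl member would have the lower barrier holds: the barrier in electronic energy above the separated molecules at ωB97M-V/def2-TZVP//B3LYP-D3(BJ)/def2-SVP in the gas phase for the trifluoroacetyl member, 17.0 kcal/mol, is lower than that for the methyl member, 18.4 kcal/mol. In the calculation, the barrier in electronic energy above the separated molecules at ωB97M-V/def2-TZVP//B3LYP-D3(BJ)/def2-SVP in the gas phase of the trifluoroacetyl member lies 1.4 kcal/mol below that of the methyl member. The blind forecast of 5.0 kcal/mol for the gap by which the trifluoroacetyl member would lie below the other, both barriers taken in electronic energy above the separated molecules at ωB97M-V/def2-TZVP//B3LYP-D3(BJ)/def2-SVP in the gas phase, came out 3.6 kcal/mol too large.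

Now the two transition states, and with them N8-C4, the new bond at the atom that carries the varied group. Bond orders are Wiberg bond orders in the IAO basis, at B3LYP-D3(BJ)/def2-SVP. The two members are about the same in the N8-C4 distance and the share of its change in bond order that N8-C4 has made, all at the transition state. At the other end of the alkene stands N1-C2. N1-C2 at the transition state of the methyl member, 2.09 Å, is longer than that bond at the transition state of the trifluoroacetyl member, 1.95 Å. On the same bond, the share of its change in bond order that N1-C2 has made at the transition state of the methyl member, 39%, is smaller than that at the transition state of the trifluoroacetyl member, 48%. Inside each member the two new bonds can be set side by side. N8-C4 at the transition state of the methyl member, 2.23 Å, is longer than N1-C2, 2.09 Å. N1-C2 at the transition state of the trifluoroacetyl member, 1.95 Å, is shorter than N8-C4, 2.21 Å, and N1-C2 is further along than N8-C4 at the transition state of the trifluoroacetyl member. Along the path, the transition state is early in both members. At the end of the step, the reaction energy in electronic energy between the separate, relaxed molecules of the two sides at ωB97M-V/def2-TZVP//B3LYP-D3(BJ)/def2-SVP in the gas phase for the trifluoroacetyl member, -27.1 kcal/mol, is higher than that for the methyl member, -32.2 kcal/mol.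

Does the barrier go along with the N1-C2 distance at the transition state?

In this pair the lower barrier in electronic energy above the separated molecules at ωB97M-V/def2-TZVP//B3LYP-D3(BJ)/def2-SVP in the gas phase goes with the shorter N1-C2 distance at the transition state.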